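How far along its path does the saddle point of the step below lie, and where does that place the step among the steps of its class? At the reactant end of the path, before any bond has started to change, there is one molecule. It is `COC(=O)[C@@:7]12C[C@](C)(C=O)[C@@H:8]([CH:1]=[N:5]1)[N:2]=[N:4]2`. The step as drawn is `COC(=O)[C@@:7]12C[C@](C)(C=O)[C@@H:8]([CH:1]=[N:5]1)[N:2]=[N:4]2>>COC(=O)[C:7]1=[N:5][CH:1]=[CH:8][C@@](C)(C=O)C1.[N:2]#[N:4]`. As drawn, from left to right, this step is a retro-Diels-Alder loss of dinitrogen from the bicyclic adduct of an azine and an alkene.

Read the reactant atom by atom. C7 and C8 are the two bridgehead atoms of the bicyclic skeleton, and three bridges of two atoms each join them. One bridge is N4 and N2, joined by a double bond, with N4 on C7 and N2 on C8. A second bridge is N5 and C1, also joined by a double bond, with N5 on C7 and C1 on C8. The third bridge is all carbon: a methylene group on C7, then a quaternary carbon on C8. Each pair of bridges closes a ring of six atoms.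

Now the groups at the reacting atoms. C7 carries the methyl ester group; its other three bonds go to N4, N5 and the methylene group, so it has no hydrogen. C8 carries one hydrogen, and next to it stands the quaternary carbon, which bears a methyl group and a formyl group. C1 carries one hydrogen. N2, N4 and N5 bear nothing beyond their ring bonds.

Two bonds break: C7-N4 and N2-C8. These are the links of the N4-N2 bridge to the two bridgeheads. With both gone, N4 and N2 leave as `[N:2]#[N:4]`, in which N4-N2 is a triple bond. The remaining atoms stay in one ring of six, `COC(=O)[C:7]1=[N:5][CH:1]=[CH:8][C@@](C)(C=O)C1`, made up of C7, N5, C1, C8, the quaternary carbon and the methylene carbon. In that ring C7-N5 rises to a double bond, C8-C1 rises to a double bond, and C1-N5 drops to a single bond. The ester group stays on C7, and the quaternary carbon with its methyl and formyl groups stays next to C8. Neither the ester group nor the formyl group has a bond that breaks as drawn.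

At B3LYP-D3(BJ)/def2-SVP in the gas phase: electronic energies, counted from the minimum at the reactant end of the path; a bond's progress is the share made of its change in Wiberg bond order between the path's two ends. The barrier comes to 5.8 kcal/mol, the reaction energy to -39.2 kcal/mol. At the saddle point C7-N4 measures 1.84 Å (bond order 0.55) and N2-C8 measures 1.77 Å (bond order 0.62). At the saddle point the two breaking bonds have come 36% of their way on the mean; its class, 376 steps computed alike, has a median of 39%, with eight of ten from 36% to 42%: this step lies at the lower edge of that span, within a point of its end. Of these steps the half with a reaction energy of -35.3 kcal/mol or under has its saddle points at a median of 38%, the other half at 39%: within a point of each other: in this class the two halves do not part; this step is of the more downhill half. Three classes, computed alike and ordered by their median reaction energies, each with that median and, behind it, the median of how far the bonds have come at its saddle points: this step's own class, 376 steps: -35.3 kcal/mol, 39%; 179 steps of the kind a [4+2] cycloaddition of an alpha-oxoketene with a carbonyl compound to a 1,3-dioxin-4-one: -23.6 kcal/mol, 23%; 167 steps of the kind a [2+2] cycloreversion of a beta-lactone to a ketene and a carbonyl compound: +25.3 kcal/mol, 62%. A next step of this step's class has 3 points to allow for around the class's median: eight of ten or more of its steps keep within that.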